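Let us begin with what hangs on the reacting atoms, with the step as drawn on the board: `C/[CH:3]=[CH:4]/CCC/[CH:6]=[CH:1]/[C:5](C(F)(F)F)=[CH2:7]>>C[C@@H:3]1[CH2:7][C:5](C(F)(F)F)=[CH:1][C@@H:6]2CCC[C@H:4]21`. A trifluoromethyl group sits on C5, directly beside the methylene end C7. A methyl group sits on C3. A chain of three methylene groups links C4 to C6, and C1 carries a hydrogen and no other group.

As drawn, from left to right, this step is an intramolecular Diels-Alder reaction.

Two bonds form, C7-C3 and C6-C4. C5-C1 rises to a double bond, and C7-C5, C1-C6 and C3-C4 each drop to a single bond. The product holds a six-membered ring and a five-membered ring, and these two rings share C6-C4. The saddle point has a trans ring fusion.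

We optimise the saddle point and the minima on both sides at B3LYP-D3(BJ)/def2-SVP, and every other level we use is a single point on those structures. How high is the barrier for this step, and how much energy does the step release? What do those two numbers come to at the other levels, and how far does each barrier stand from the one at the level of the geometry?

The level is B3LYP-D3(BJ)/def2-SVP in the gas phase and the energies are given in electronic energy, unless something else is named; a barrier is counted from the reactant at its lowest located minimum.

For the climb from the open chain to the saddle point, the calculation gives a barrier in electronic energy above the reactant at its lowest located minimum at B3LYP-D3(BJ)/def2-SVP in the gas phase that comes to 21.7 kcal/mol. For the step as a whole, we find a reaction energy of -35.1 kcal/mol in electronic energy between the separate, relaxed molecules of the two sides at B3LYP-D3(BJ)/def2-SVP in the gas phase.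

We take the basis set next, and keep the functional. Here the saddle point lies at a barrier in electronic energy above the reactant at its lowest located minimum at B3LYP-D3(BJ)/def2-TZVP//B3LYP-D3(BJ)/def2-SVP in the gas phase that comes to 25.3 kcal/mol. The two ends of the step are separated by a reaction energy of -28.9 kcal/mol in electronic energy between the separate, relaxed molecules of the two sides at B3LYP-D3(BJ)/def2-TZVP//B3LYP-D3(BJ)/def2-SVP in the gas phase. Set against the starting level, in electronic energy in the gas phase, the change from B3LYP-D3(BJ)/def2-SVP to B3LYP-D3(BJ)/def2-TZVP//B3LYP-D3(BJ)/def2-SVP raises the barrier, counted from the reactant at its lowest located minimum, by 3.5 kcal/mol.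

Then we change functional and basis set at once. What does this single point say? For the saddle point we now have a barrier in electronic energy above the reactant at its lowest located minimum at M06-2X/6-31G(d)//B3LYP-D3(BJ)/def2-SVP in the gas phase that comes to 24.5 kcal/mol. For the step as a whole, we have a reaction energy of -40.4 kcal/mol in electronic energy between the separate, relaxed molecules of the two sides at M06-2X/6-31G(d)//B3LYP-D3(BJ)/def2-SVP in the gas phase. Set against the starting level once more, in electronic energy in the gas phase, the change from B3LYP-D3(BJ)/def2-SVP to M06-2X/6-31G(d)//B3LYP-D3(BJ)/def2-SVP raises the barrier, counted from the reactant at its lowest located minimum, by 2.8 kcal/mol. Outside that comparison, ωB97M-V/def2-TZVP, which benchmarks usually find more accurate, gives this step a barrier of 27.2 kcal/mol and a reaction energy of -38.5 kcal/mol on the same geometries.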